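`[H]/N=[C-:6]/[NH+:2]=[C:3](/C)[CH:9](C)[CH3:8]`

Let us take stock of what has to happen to the bonds. C8-C6 forms and C8-C9 breaks: the methyl carbon C8 leaves C9 and ends up on C6. Here is the whole change with its labels: `[H]/N=[C-:6]/[NH+:2]=[C:3](/C)[CH:9](C)[CH3:8]>>[H]/N=[C:6](/[NH:2]/[C:3](C)=[CH:9]\C)[CH3:8]`.

Now read the reactant, `[H]/N=[C-:6]/[NH+:2]=[C:3](/C)[CH:9](C)[CH3:8]`, with me. C6 is drawn with a negative charge and sits between an imine nitrogen and N2. N2 is drawn with a positive charge and a double bond to C3. C3 carries a methyl group and the carbon C9, and C9 in turn holds two methyl groups, one of them C8. What lies between the place C8 leaves and the place it goes to? Count along the chain: C9, C3, N2, C6. So the methyl group travels from one end of a four-atom chain to the other end.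

Look at the product, `[H]/N=[C:6](/[NH:2]/[C:3](C)=[CH:9]\C)[CH3:8]`. The formal charges are gone. N2-C3 drops to a single bond, and C3-C9 rises to a double bond. C6 now bears the methyl group C8 and keeps its double bond to the outer nitrogen.

That leaves you with questions that the drawings do not settle. Does the methyl group pass through a resting place on its way, or is there one continuous move? Where on the way does the transition state lie? How high is it? And where do the atoms stand near the product end?

Take the shape of the journey to begin with: the path has a single stage. To follow C8 you need a measure of how strongly it is held at each end, and here the bond orders are of Wiberg's kind, in the IAO basis. You also need a convention for the energies: what follows is electronic energy at B3LYP-D3(BJ)/def2-SVP in the gas phase wherever nothing else is named, with each barrier counted from the minimum at the reactant end of the path.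

Where is the top? In the calculation the transition state comes at 36% of the stretch of the path in which the bonds change, and judged by how far the bond changes have come, the transition state is central. What is there to look at in the molecule at that point? Watch C8 and its two partners, C9 and C6, and read both distances and both bond orders side by side: 36% into the stretch of the path in which the bonds change, the electronic energy at B3LYP-D3(BJ)/def2-SVP in the gas phase stands at 38.2 kcal/mol above the minimum at the reactant end of the path; C8-C6 is 2.26 Å long (bond order 0.37), C8-C9 is 2.02 Å long (0.55).

How high is that as a barrier? The path's own level gives a barrier of 38.2 kcal/mol in electronic energy above the minimum at the reactant end of the path at B3LYP-D3(BJ)/def2-SVP in the gas phase. A single-point energy on the same geometries yields a barrier of 41.3 kcal/mol in electronic energy above the minimum at the reactant end of the path at ωB97M-V/def2-TZVP//B3LYP-D3(BJ)/def2-SVP in the gas phase.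

For each of the two bonds you can also ask where its change reaches the midpoint. The computed bond orders say that C8-C9 is half changed at 39% of the stretch of the path in which the bonds change, and that C8-C6 is half changed at 46% of that stretch.

Now move on to the product end and look at the same three atoms once again, C8 with C6 on one side and C9 on the other: 98% into the stretch of the path in which the bonds change, the electronic energy at B3LYP-D3(BJ)/def2-SVP in the gas phase stands at 15.8 kcal/mol below the minimum at the reactant end of the path; C8-C6 is 1.77 Å long (bond order 0.91), C8-C9 is 2.57 Å long (0.02).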